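Student: How high is the barrier when `CC(C)(C(=O)O)C(=O)OO` splits into `CC(C)=C=O` and `O=C(O)OO`, and what does the transition state look like?

Tutor: Let me start where a forecaster started who saw only the structures. The forecaster pictured a single fragmentation through a ring of four reacting atoms. To follow that, read the drawing with its labels: `C[C:3](C)([C:9](=O)O)[C:6](=O)[O:7]O>>C[C:3](C)=[C:6]=O.O=[C:9](O)[O:7]O`. The carbon C3 carries two methyl groups, the carboxylic acid carbon C9 and the peroxy acid carbon C6. The oxygen O7 is the inner oxygen of the peroxy acid group and is joined to C6. In the products C9 sits on O7, so C9-O7 forms. The bond C3-C9 breaks, and C6-O7 breaks too. What remains of C3 and C6 is the ketene, in which C3-C6 rises to a double bond.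

Now the reasoning toward the barrier. The forecaster reasoned that four atoms in a ring cannot line up their orbitals well, and it expected a high intrinsic cost from that. The forecaster thought the peroxide oxygen would take up a migrating acyl group readily. It also expected the two methyl groups on C3 to stabilise the growing cumulated double bond. Against this, the forecaster argued that the carbon-carbon bond would have to break unaided by any lone pair on C3. It further judged that the ketene would bring only weak stabilisation. From this balance it expected a barrier above ordinary pericyclic values but below homolysis of the peroxide bond.

On the geometry, the forecaster reasoned that breaking a bond at the quaternary carbon should trail the rearrangement at oxygen, and it nevertheless expected C3-C9 to be the more stretched of the two breaking bonds. The forecaster thought C6-O7 should be stretched less, since it judged this bond the weaker and more polar one. With the new bond to oxygen pictured as partly made, the forecaster concluded that the transition state would be central.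

Then the calculation, beginning with the geometry. The reacting atoms form the ring of four atoms, and the saddle point has a single imaginary frequency of 305i cm-1. Take the carbon-carbon bond. The optimised structures show a C3-C9 distance of 1.53 Å at the reactant end of the path and a C3-C9 distance of 1.73 Å at the transition state. For this length, the forecast of 2.05 Å for C3-C9 is 0.32 Å longer than the calculated value.

The acyl-oxygen bond comes next. The path starts with a C6-O7 distance of 1.34 Å at the reactant end of the path, and the saddle point has a C6-O7 distance of 2.32 Å at the transition state. The forecast of 1.85 Å for C6-O7 is 0.47 Å shorter than the calculated value. The third bond of the ring shows a C9-O7 distance of 1.49 Å, against a C9-O7 distance of 1.35 Å at the product end of the path.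

How far has each bond come? A word on terms: by bond order is meant the Wiberg bond order in the IAO basis, by charge the IAO charge, at B3LYP-D3(BJ)/def2-SVP. At the saddle point C6-O7 has made 90% of its change in bond order at the transition state, and C9-O7 has made 75% of its change in bond order. For the carbon-carbon bond, C3-C9 has made 33% of its change in bond order. Between the two breaking bonds, the bond order of C6-O7 at the transition state, 0.11, is smaller than that of C3-C9, 0.61. The motion along the imaginary mode can be divided among the bonds as well: C3-C9 makes up 60% of the stretching of the three forming and breaking bonds in the imaginary mode, while C6-O7 makes up 32% of the stretching of the three forming and breaking bonds in the imaginary mode. Over the whole set, on average the three forming and breaking bonds stand at 66% of their change in bond order at the transition state. As to where the saddle point lies on the path, the blind forecast that the transition state would be central does not hold: the saddle point is late.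

That leaves your question about the energy. The convention is this: the level is ωB97M-V/def2-TZVP//B3LYP-D3(BJ)/def2-SVP in the gas phase and the energies are given in electronic energy, unless something else is named; a barrier is counted from the minimum at the reactant end of the path. From one end of the path to the other, the calculation gives a reaction energy in electronic energy between the minima at the two ends of the path at ωB97M-V/def2-TZVP//B3LYP-D3(BJ)/def2-SVP in the gas phase that comes to 31.7 kcal/mol. The climb to the saddle point is a barrier in electronic energy above the minimum at the reactant end of the path at ωB97M-V/def2-TZVP//B3LYP-D3(BJ)/def2-SVP in the gas phase that comes to 63.4 kcal/mol. On this number, the blind forecast of 46.0 kcal/mol for the barrier in electronic energy above the minimum at the reactant end of the path at ωB97M-V/def2-TZVP//B3LYP-D3(BJ)/def2-SVP in the gas phase lies 17.4 kcal/mol under the calculated value.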